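`FC(F)(F)[C:1]#[N+:9][O-:7].CO/[CH:8]=[CH:3]/C#N`

Bonds to make and break, by label: C1-C8 and O7-C3 form, and nothing breaks outright, in `FC(F)(F)[C:1]#[N+:9][O-:7].CO/[CH:8]=[CH:3]/C#N>>CO[C@@H:8]1[C:1](C(F)(F)F)=[N:9][O:7][C@H:3]1C#N`. As drawn, from left to right, this step is a 1,3-dipolar cycloaddition of a nitrile oxide to an alkene.

Now the partners, one at a time. The nitrile oxide `[O-:7][N+:9]#[C:1]C(F)(F)F` has three reacting atoms in a row: C1 is triple-bonded to N9, and N9 holds O7 by a single bond. Formal charges as drawn are plus on N9 and minus on O7. C1 has one substituent, the trifluoromethyl group, and no hydrogen. The alkene `CO/[CH:8]=[CH:3]/C#N` brings two reacting atoms, C8 and C3, joined by a double bond, each with one hydrogen. C8 carries the methoxy group through its oxygen, and C3 carries the cyano group through the nitrile carbon. These two groups are drawn trans across the double bond.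

Note which end goes where: the carbon of the nitrile oxide, C1, bonds to the methoxy-bearing C8, and its oxygen, O7, bonds to the cyano-bearing C3. C1-N9 drops to a double bond. C8-C3 drops to a single bond.

New in the product `CO[C@@H:8]1[C:1](C(F)(F)F)=[N:9][O:7][C@H:3]1C#N` is a five-membered ring of C1, N9, O7, C3 and C8, closed by the two new bonds. C1 now bears the trifluoromethyl group, C8 and a double bond to N9. O7 is now bonded to both N9 and C3, and the formal charges are gone. C8 and C3 are drawn as stereocentres.

Electronic energies in the gas phase, barriers from the separated molecules; both levels on geometries from B3LYP-D3(BJ)/def2-SVP. 21.1 kcal/mol at M06-2X/def2-TZVP, 18.2 kcal/mol at ωB97M-V/def2-TZVP: this step's barrier moves by -2.9 kcal/mol between the two. The 1,453 steps of its class computed alike show -3.1 kcal/mol in the median for that change, eight of ten between -3.7 kcal/mol and -2.2 kcal/mol: this step lies inside that span. In eight of ten or more of these steps the class's median, added to the barrier at M06-2X/def2-TZVP, gave the barrier at ωB97M-V/def2-TZVP to within 0.9 kcal/mol: on a next step of the class computed alike allow for that much. On this step itself 21.1 kcal/mol with the median added gives 18.0 kcal/mol, 0.2 kcal/mol from the 18.2 kcal/mol at ωB97M-V/def2-TZVP: within that allowance.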